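Start with what sits on the reacting atoms in `[CH:6]#[N+:9][NH-:2].C1C[C:4](=[O:5])CCO1>>C1C[C:4]2(CCO1)[NH:2][N:9]=[CH:6][O:5]2`: the carbon end C6 and the nitrogen end N2 of the small molecule each carry one hydrogen, and the carbonyl carbon C4 of the other molecule is a ring atom.

The step drawn here, read from left to right, is a 1,3-dipolar cycloaddition of a nitrile imine to a carbonyl group.

The small molecule `[CH:6]#[N+:9][NH-:2]` is a chain of three heavy atoms, C6, N9 and N2, with a triple bond between C6 and N9, a positive formal charge on the central N9 and a negative one on N2. The other molecule `[O:5]=[C:4]1CCOCC1` is a ketone in a six-membered ring; that ring holds one oxygen, opposite C4, and O5 is the carbonyl oxygen. The product side has a single molecule, `[CH:6]1=[N:9][NH:2][C:4]2(CCOCC2)[O:5]1`, drawn with no formal charges. Two bonds are new there: C6-O5 and N2-C4. No pair of atoms bonded on the left comes apart altogether. C6-N9 drops to a double bond, and O5-C4 drops to a single bond. The new ring has five atoms: C4, N2, N9, C6 and O5. C4 is the one atom shared by this ring and the six-membered ring, which makes it a spiro centre.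

Throughout this class two molecules become one; the geometries, the harmonic frequencies and the energies all come from one level, B3LYP-D3(BJ)/def2-SVP in the gas phase; both reaction energies are taken between the separate, relaxed molecules of the two sides, the reactant side's energy being taken off the product side's. In electronic energy the reaction energy is -50.9 kcal/mol, with zero-point energy -45.1 kcal/mol: this step's correction comes to +5.8 kcal/mol. Zero-point energy is what vibrations hold even at absolute zero; one molecule made from two has more vibrations than the two had together. Across all classes, over 22,029 computed steps in which two molecules become one (none larger than 28 non-hydrogen atoms), the corrections have their median at +4.5 kcal/mol; +3.4 kcal/mol to +5.6 kcal/mol holds four in five; without a class to go by, the estimate is the electronic reaction energy plus 4.5 kcal/mol, give or take 1.1 kcal/mol. That count is mostly of cycloadditions, though, and a whole class of any kind can lie outside its margin. In this one class 67 steps are counted: median correction +5.2 kcal/mol, four fifths of them between +4.2 kcal/mol and +6.3 kcal/mol; the step told here stands inside that range. To estimate the reaction energy with zero-point energy of a further step of this class, add 5.2 kcal/mol to its electronic reaction energy and allow 1.1 kcal/mol, as far as that range reaches from the median; a margin here is on the correction alone, not on the reaction energy's own accuracy. On this step, by the count of molecules alone, -50.9 kcal/mol plus 4.5 kcal/mol gives -46.4 kcal/mol, 1.3 kcal/mol from the computed -45.1 kcal/mol: outside the count's margin of 1.1 kcal/mol. By the class's rule the estimate is -50.9 kcal/mol plus 5.2 kcal/mol, or -45.7 kcal/mol: a gap of 0.6 kcal/mol to the computed -45.1 kcal/mol, inside that rule's margin of 1.1 kcal/mol; of the two the class's rule lands nearer.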